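`Fc1ccc(/[CH:2]=[S+:9]/[O-:6])cc1.C[C:5]#[C:7]Br`

Two bonds have to be made here, C2-C5 and O6-C7, and no bond has to break outright: in the same step C2-S9 drops to a single bond and C5-C7 drops from a triple to a double bond. The whole change is `Fc1ccc(/[CH:2]=[S+:9]/[O-:6])cc1.C[C:5]#[C:7]Br>>C[C:5]1=[C:7](Br)[O:6][S:9][C@H:2]1c1ccc(F)cc1`.

One reactant, `Fc1ccc(/[CH:2]=[S+:9]/[O-:6])cc1`, is a neutral molecule drawn with formal charges: S9 carries the plus charge and O6 the minus charge. C2 is doubly bonded to S9, and S9 is singly bonded to O6, so the three atoms C2, S9 and O6 form a chain with sulfur in the middle. C2 carries one hydrogen and a phenyl ring, and that ring bears a fluorine para to its point of attachment. As drawn, this aryl group stands trans to O6 across the double bond to sulfur, and the hydrogen on C2 stands cis to O6.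

The other reactant, `C[C:5]#[C:7]Br`, is an internal alkyne. Its carbon C5 carries a methyl group and its carbon C7 carries a bromine, and neither alkyne carbon bears a hydrogen.

The product, `C[C:5]1=[C:7](Br)[O:6][S:9][C@H:2]1c1ccc(F)cc1`, contains a five-membered ring in which sulfur and oxygen are neighbours. Going round it, the atoms run C2, S9, O6, C7, C5 and back to C2. It carries no formal charges. The methyl group stays on C5 and the bromine stays on C7, and these two carbons hold the one double bond of the ring. C7 thus bears both bromine and O6. C2 is now a saturated ring carbon between S9 and C5, with its hydrogen and its fluorophenyl group, and it is a stereocentre, drawn as one configuration. The fluorine remains para on the aryl ring, outside the new ring.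

For this reaction's class there is a card, counted over 39 reactions that we computed ourselves; as drawn, each is a 1,3-dipolar cycloaddition of a sulfine (a thiocarbonyl oxide) to an alkyne, and each has a path that joins its two ends; all of them pair a thiocarbonyl S-oxide with an internal alkyne, and vary in the group trans to the oxygen on the thiocarbonyl S-oxide's hydrogen-bearing carbon and in the group on the triple bond across from the methyl group. A barrier counts from the separated molecules; all energies are electronic, at ωB97M-V/def2-TZVP//B3LYP-D3(BJ)/def2-SVP in the gas phase. Eight of ten barriers of the card lie between 17.9 kcal/mol and 24.1 kcal/mol; the median is 21.2 kcal/mol. How far such an estimate carries, the members show: left out in turn and given the median of the others, they are missed by 2.0 kcal/mol on the mean; for 49% of them the estimate lies within two kcal/mol. Made without this reaction, the estimate is 21.3 kcal/mol. Calculated, the barrier is 20.8 kcal/mol. Against the card's middle eight tenths this barrier lies inside the span. The estimate is 0.5 kcal/mol too high; this miss is smaller than the card's mean error, 2.0 kcal/mol. At the saddle point, for C2-C5 the card's middle eight tenths run from 2.16 Å to 2.31 Å, the card's estimate is 2.28 Å, the calculated length 2.31 Å; for O6-C7 the card's middle eight tenths run from 2.09 Å to 2.28 Å, the card's estimate is 2.20 Å, the calculated length 2.13 Å. By how far its bonds have changed, this is an early transition state.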